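A phenyl group sits next to the reacting nitrogen, and an acetyl group sits on the reacting peroxide: `c1ccc(-c2cccc[n:7]2)cc1.C[C:6](=[O:3])[O:1][OH:4]>>c1ccc(-c2cccc[n+:7]2[O-:4])cc1.C[C:6]([OH:3])=[O:1]`. As drawn, from left to right, this step is an oxidation of a pyridine at nitrogen to its N-oxide by a peracid.

What surrounds the nitrogen? N7 is a ring atom of a pyridine, bonded to two ring carbons, and it carries no hydrogen. One of those two carbons bears the phenyl group, and the other bears a hydrogen.

What does the peracid bring? Its central carbon, C6, carries a methyl group, a double bond to O3 and a single bond to O1. O1 is joined to O4, and O4 holds H4, which makes O4 the outer oxygen of the peroxide link.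

Which oxygen ends up on nitrogen? O4 passes from O1 to N7: N7-O4 forms and O4-O1 breaks. In the product, N7 bears a formal positive charge and O4 a formal negative charge.

Where does the hydrogen go? H4 passes from O4 to O3, the oxygen drawn as the carbonyl oxygen of the peracid: O4-H4 breaks and H4-O3 forms.

What becomes of the two oxygens on C6? O1-C6 rises to a double bond and C6-O3 drops to a single bond. O1 is now the carbonyl oxygen, O3 is the hydroxyl oxygen, and the second product is acetic acid.

No structure was relaxed in a solvent model: each such model acts on the gas-phase geometries as they are; all barriers rest on electronic energies from B3LYP-D3(BJ)/def2-SVP; each barrier stands above the separated molecules. This step's barrier is 7.3 kcal/mol in a conductor-like polarizable continuum model of acetonitrile and 9.2 kcal/mol in the SMD (solvation model based on density) continuum model of acetonitrile; that makes a shift of +1.9 kcal/mol. Taking the 55 counted steps of the class together, the median of the shifts is +1.4 kcal/mol, and +0.9 kcal/mol to +1.7 kcal/mol is the span of eight in ten; this step belongs to those counted and lies above that span. With a further step of the class in view, to get the barrier in the SMD model of acetonitrile, add 1.4 kcal/mol to the one in the conductor-like model of acetonitrile, plus or minus 0.5 kcal/mol, the farthest that the span runs from its median; the margin takes up the spread of the shift: how near a continuum model comes to a real solvent is another matter. This step's barrier by the rule is 7.3 kcal/mol plus 1.4 kcal/mol, which is 8.7 kcal/mol; computed in the SMD model of acetonitrile, the barrier is 9.2 kcal/mol; the two lie 0.5 kcal/mol apart, inside the margin; had nothing been added, 1.9 kcal/mol would lie between the two; the margin goes by the span's longer side, so a step past the end that lies nearer the median may still be inside it. On the same geometries the more reliable ωB97M-V/def2-TZVP puts this step's gas-phase barrier 11.0 kcal/mol higher than B3LYP-D3(BJ)/def2-SVP does.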